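Can you walk me through two reactions that share no molecule, starting from what the drawings show?

The first reaction, as drawn, is `CC(=O)N(O)[C:2](C)=[O:4].[CH4:1]>>CC(=O)N(O)[C:2](C)([OH:4])[CH3:1]`, and the second reaction is `NC(=O)[C:9](N)=[O:12].C[O:6][CH3:5]>>C[O:6][C:9](N)(C(N)=O)[O:12][CH3:5]`. Read each drawing slowly, atom by atom, and ask for numbers only when the drawing has been read to its end.

Take the first reaction whole. One partner is `CC(=O)N(O)[C:2](C)=[O:4]`: a nitrogen that carries a hydroxyl group and two acetyl groups. The other partner is `[CH4:1]`, methane, which is one carbon with four hydrogens. Now pick out the atoms that take part. C2 is the carbonyl carbon of one acetyl group, and O4 is its carbonyl oxygen. In methane the carbon is C1, and H1 is one of its hydrogens.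

Read across the arrow. C1-H1 breaks, and H1 leaves the methane carbon. O4-H1 forms, and the carbonyl oxygen has turned into a hydroxyl oxygen. C2-C1 forms, and the methane carbon is now a methyl group on C2. C2-O4 drops to a single bond. Two bonds form and one breaks, then, and methane is split across the carbonyl group, with H1 going to O4 and C1 going to C2.

The product is `CC(=O)N(O)[C:2](C)([CH3:1])[OH:4]`. C2 now carries four single bonds: to the nitrogen, to its original methyl group, to C1 and to O4. What is there at the end that was absent at the start? A new carbon-carbon bond and a new hydroxyl group on C2, while one carbonyl group remains where there were two. The nitrogen, its hydroxyl group and the other acetyl group are drawn unchanged on both sides of the arrow. At the transition state the reacting atoms C1, C2, O4 and H1 form a ring of four atoms.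

Each barrier is counted from the separated molecules; all stand at ωB97M-V/def2-TZVP on geometries from B3LYP-D3(BJ)/def2-SVP in the gas phase. Zero-point and thermal terms come from a frequency calculation at B3LYP-D3(BJ)/def2-SVP, at 298.15 K. From electronic energy to free energy, the first reaction's barrier in kcal/mol reads 81.6 (electronic energy), 79.4 (zero-point energy added), 78.6 (enthalpy), 88.2 (free energy, harmonic, 1 atm), 86.8 (free energy, low modes after Grimme, 1 M).

Turn now to the second drawing and read it the same way. One partner is `NC(=O)[C:9](N)=[O:12]`: two amide groups joined to each other through a carbon-carbon bond, each with its amino group and its carbonyl oxygen. The other partner is `C[O:6][CH3:5]`, dimethyl ether, which is an oxygen between two methyl groups. C9 is the carbonyl carbon of one amide group, and O12 is its oxygen. O6 is the ether oxygen, and C5 is the carbon of one of its methyl groups.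

Across the arrow, C5-O6 breaks, and the methyl group on C5 leaves the ether oxygen. C5-O12 forms, and that methyl group now sits on the former carbonyl oxygen. O6-C9 forms, and C9-O12 drops to a single bond. Again two bonds form and one breaks. The ether is split across the carbonyl group, with C5 going to O12 and O6 going to C9.

The product is `C[O:6][C:9](N)([O:12][CH3:5])C(N)=O`. C9 now carries its amino group, the other amide group and two methoxy groups, one through O6 and one through O12. The second methyl group of the ether stays on O6 throughout, and the other amide group is drawn unchanged. At the transition state the reacting atoms C5, O6, C9 and O12 form a ring of four atoms.

The barrier of the second reaction, kind by kind, in kcal/mol: 77.0 (electronic energy), 76.2 (with zero-point energy), 76.0 (enthalpy), 87.3 (free energy, harmonic, 1 atm), 85.7 (free energy, low modes after Grimme, 1 M). From 1 atm to 1 M both free-energy barriers fall by 1.9 kcal/mol at 298.15 K (RT ln 24.46): in each reaction two molecules become one saddle point. Apart from the standard state, the last step moves the first reaction's barrier by about +0.5 and the second's by about +0.4 kcal/mol: the low modes' treatment after Grimme.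

Now lay the two drawings next to each other. In each, a carbonyl carbon and its oxygen take up the two ends of a bond that breaks in the partner. Each carbonyl group ends with a single bond between carbon and oxygen, and each starting carbonyl compound keeps a second carbonyl group that is drawn unchanged. The drawings part in their frameworks: acetyl groups on a nitrogen with a hydroxyl group in the first reaction, two joined amide groups in the second. The partners differ too, methane against an ether. The new bond at the carbonyl carbon joins carbon to carbon in the first reaction and carbon to oxygen in the second. The atom that arrives at the carbonyl oxygen is a hydrogen in the first reaction and a methyl carbon in the second.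

One or more of the bonds that form or break in the first reaction end at a hydrogen atom, in the second reaction none does; both start from two molecules and end as one; the two are paired because their electronic barriers lie within 5.0 kcal/mol, their heavy atoms within three, they share no molecule and are not of one class. In electronic energy the first reaction's barrier is the higher by 4.6 kcal/mol, in free energy (low modes after Grimme, 1 M) by 1.1 kcal/mol: the gap has shrunk by 3.5 kcal/mol. Zero-point energy gives -1.4, the step to enthalpy -0.6, the step to free energy -1.7 and the last step +0.2 kcal/mol to the first reaction's barrier less the second's; a plus raises the first reaction's barrier against the second's. No other step moves the gap as far as the step to free energy does; in 42 of every 100 pairs of this kind (a hydrogen at the changing bonds in one reaction alone; both from two molecules to one) chosen as this one is, computed alike, in which one step leads at all, the same step leads. From enthalpy to free energy (harmonic, 1 atm) the second reaction's barrier shifts by +11.3 and the first reaction's by +9.6 kcal/mol; 1.7 kcal/mol lies between the two steps, and the higher one is the second reaction's. The first reaction: translation +10.1, rotation +2.7, vibrations -3.2 kcal/mol: together the step of +9.6 kcal/mol from enthalpy to free energy (harmonic, 1 atm). The second reaction: translation +10.8, rotation +5.0, vibrations -4.5 kcal/mol: together the step of +11.3 kcal/mol from enthalpy to free energy (harmonic, 1 atm). The gap between the two steps comes from the motion of whole molecules (translation and rotation), 3.0 kcal/mol; 1.3 kcal/mol of it is taken back by the vibrations; in 82 of 100 pairs of this kind in which this step leads the larger of the two differences comes from the motion of whole molecules. As in 67 of 100 pairs of this kind, the reaction with a hydrogen among the atoms whose bonds form or break has the lower zero-point step; this share is counted over all pairs of the kind, and asks only which zero-point step is the lower.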